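On seeing the two structures, the forecaster thought of a dipole adding across an alkyne to close an isoxazole ring. The whole change, with labels on the reacting atoms, is `CC(=O)[C:3]#[N+:1][O-:8].COC(=O)[C:7]#[C:4]C(F)(F)F>>COC(=O)[c:7]1[c:3](C(C)=O)[n:1][o:8][c:4]1C(F)(F)F`. To name the two molecules, partner A is `CC(=O)[C:3]#[N+:1][O-:8]`, which bears N1, C3 and O8, and partner B is `COC(=O)[C:7]#[C:4]C(F)(F)F`, which bears C4 and C7.

What must happen can be read from the drawing. C3-C7 forms and O8-C4 forms, and the ring of the product holds five atoms. C3 carries an acetyl group. On the alkyne, C7 carries the methyl ester group and C4 the trifluoromethyl group.

How high should the barrier be? The forecaster reasoned that the acetyl group would pull density away from C3 and leave the dipole electron-poor. It reasoned that the ester and trifluoromethyl groups would do the same to both alkyne carbons. With two electron-poor partners, the forecaster expected a mediocre match of frontier orbitals. The barrier should then lie somewhat above that of a plain nitrile oxide with an unsubstituted alkyne. The forecaster assumed that the complex of the two molecules would already lie somewhat below the separated molecules, and it counted its guess from there.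

How long should the two new bonds be at the saddle point? The forecaster argued that the carbon end of the dipole would carry the larger orbital coefficient and would make the stronger bond. It mistakenly thought that oxygen would be the less nucleophilic end toward C4, though in a nitrile oxide oxygen is the more nucleophilic end and carbon has the larger coefficient in the LUMO, not the HOMO. The carbon-carbon contact was therefore expected to be the shorter of the two, and the oxygen-carbon contact was expected to be noticeably longer.

Where on the path should the saddle point lie? The forecaster reasoned that closing the isoxazole ring would release much energy. It pictured an alkyne only partly bent and two new bonds still distant from their final lengths, so it expected an early transition state.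

Now the calculation, beginning with geometry. In the optimised saddle point the reacting atoms form a ring of five atoms. The carbon-carbon contact comes out as a C3-C7 distance of 2.26 Å at the transition state, against a C3-C7 distance of 1.43 Å at the product end of the path. The blind forecast of 2.20 Å for C3-C7 at the transition state came out 0.06 Å too short, which counts as a hit.

The other contact is the one from the dipole's oxygen to the carbon that bears the trifluoromethyl group. The computed structure has an O8-C4 distance of 2.30 Å, and the path ends with an O8-C4 distance of 1.35 Å at the product end of the path. For this length, the blind forecast of 2.60 Å for O8-C4 at the transition state came out 0.30 Å too long.

How far have the bonds changed at that point? A word on the measures is needed: bond orders are Wiberg bond orders in the IAO basis and charges are IAO charges, at B3LYP-D3(BJ)/def2-SVP. The saddle point shows a C3-C7 bond order of 0.24 at the transition state and an O8-C4 bond order of 0.19. In terms of progress, C3-C7 has covered 20% of the way to its product bond order, and O8-C4 has covered 16% of the way to its product bond order. Set side by side, C3-C7 and O8-C4 are about equally far along at the transition state. The bonds already present in the two molecules answer with an N1-O8 bond order of 1.48 at the transition state, a C3-N1 bond order of 2.08 and a C7-C4 bond order of 2.53. As an average, the two forming bonds have made 18% of their change in bond order on average. On the position of the saddle point, the blind forecast that the transition state would be early holds: this is an early transition state.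

The course of the path is a separate question, and here along the path the bonds change in one stage.

What does it cost to reach this geometry? As a convention, energies are given in electronic energy at M06-2X/def2-TZVP//B3LYP-D3(BJ)/def2-SVP in the gas phase, unless something else is named, and a barrier is counted from the complex of the two partners. Each molecule has to be bent out of its resting shape, and the electronic distortion energy of partner A at B3LYP-D3(BJ)/def2-SVP in the gas phase, 15.0 kcal/mol, is larger than that of partner B, 6.5 kcal/mol. Against these costs stands the attraction between the bent molecules: the 15.0 kcal/mol of electronic energy to distort partner A, the 6.5 kcal/mol of electronic energy to distort partner B and the electronic interaction energy of -17.0 kcal/mol between them add up to the barrier of 4.5 kcal/mol in electronic energy above the separated molecules at B3LYP-D3(BJ)/def2-SVP in the gas phase.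

How much is released once the ring is closed? The calculation finds a reaction energy of -78.0 kcal/mol in electronic energy between the minima at the two ends of the path at M06-2X/def2-TZVP//B3LYP-D3(BJ)/def2-SVP in the gas phase.

The climb from the complex remains. It comes out as a barrier of 17.7 kcal/mol in electronic energy above the complex of the two partners at M06-2X/def2-TZVP//B3LYP-D3(BJ)/def2-SVP in the gas phase. The blind forecast of 15.0 kcal/mol for the barrier in electronic energy above the complex of the two partners at M06-2X/def2-TZVP//B3LYP-D3(BJ)/def2-SVP in the gas phase came out 2.7 kcal/mol too low.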